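`NC[C:7](C[CH:6]=[O:8])([OH:1])[CH2:2]O`

Four groups sit on one carbon, C7, in the step `NC[C:7](C[CH:6]=[O:8])([OH:1])[CH2:2]O>>NC[C:7](C[CH:6]([OH:8])[CH2:2]O)=[O:1]`: the hydroxyl group O1-H1, the hydroxymethyl group through C2, an aminomethyl group, and a methylene that links C7 to the aldehyde carbon C6. The class of this step gathers steps that start from one molecule, drawn from two public data sets and recomputed alike, in each of which, as here, a carbon-carbon bond forms, a hydrogen-oxygen bond forms, a carbon-carbon bond breaks, a hydrogen-oxygen bond breaks, a carbon-oxygen single bond becomes a double bond and a carbon-oxygen double bond becomes a single bond. Membership goes by the changing bonds and by which of them share an atom, not by what else the molecule bears; the largest member has 10 non-hydrogen atoms.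

The reactant is an open chain: a tertiary alcohol at C7, an aldehyde at C6, a primary alcohol at C2 and a primary amine at the end of the aminomethyl group. C6 bears one hydrogen, the double bond to O8 and the methylene; C2 bears two hydrogens and its hydroxyl oxygen, and C2-C7 is its one bond to carbon. Two atoms, C7 and the methylene, lie between C2 and C6. Six bonds change. C2-C7 breaks and C6-C2 forms, which carries the hydroxymethyl group from C7 onto C6. O1-H1 breaks and O8-H1 forms, which passes H1 from the oxygen on C7 to the aldehyde oxygen. C7-O1 rises to a double bond, and C6-O8 drops to a single bond. At the saddle point the reacting atoms form a ring of six atoms: C6, C2, C7, O1, H1 and O8. The product is a ketone at C7, and C6 is now a secondary alcohol carbon bearing O8-H1, with C2 as its new carbon neighbour.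

Counted from the minimum at the reactant end of the path: electronic energies, gas phase, geometries from B3LYP-D3(BJ)/def2-SVP throughout. This step's barrier is 62.4 kcal/mol at B3LYP-D3(BJ)/def2-SVP and 69.0 kcal/mol at ωB97M-V/def2-TZVP: it moves by +6.6 kcal/mol. Eight of ten of the 178 steps of its class computed alike show a move between +1.9 kcal/mol and +7.0 kcal/mol, with a median of +4.3 kcal/mol: this step lies inside that span. What carries over to a next step computed alike is the barrier at B3LYP-D3(BJ)/def2-SVP plus the class's median, with an allowance of 2.7 kcal/mol, as an estimate of the barrier at ωB97M-V/def2-TZVP: of the steps counted, eight of ten or more bear that out. Taken as it is, this step's barrier at B3LYP-D3(BJ)/def2-SVP misses the one at ωB97M-V/def2-TZVP by 6.6 kcal/mol; once the median is added the distance is 2.3 kcal/mol (the sum: 66.7 kcal/mol): within the allowance. This step is one of the 178 steps counted.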